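Notes to self on this step, straight from the drawing: `COc1ccc([C:4]2=[CH:3][C@@H:8](C)[C:1](=[O:2])[CH2:9]2)cc1>>COc1ccc([C:4](/[CH:3]=[CH:8]\C)=[CH2:9])cc1.[C-:1]#[O+:2]`. Start with what sits on or next to the atoms that take part. C4 carries the aryl group, a benzene ring with a methoxy group para to the point of attachment, and C4 is joined to C3 by the ring's carbon-carbon double bond. C3 carries one hydrogen, and its other neighbour is C8. C8 is a stereocentre: it bears a methyl group and one hydrogen, and it sits between C3 and the carbonyl carbon C1. C1 bears O2 as the ketone oxygen and has no hydrogen. C9 is a methylene with two hydrogens, bridging C1 and C4. Walking round the ring, C1, C8, C3, C4, C9 and back to C1 makes five atoms, with the ketone and the alkene both inside it.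

As drawn, from left to right, this step is a cheletropic loss of carbon monoxide from a cyclic ketone to a diene.

Now the bookkeeping, bond by bond. C1 hangs in the ring by two bonds, C8-C1 and C9-C1, and both of these break in this step. That takes C1 and O2 out of the ring as carbon monoxide, `[C-:1]#[O+:2]`. The C1-O2 bond goes from the drawn double bond of the ketone to the drawn triple bond of carbon monoxide, with a formal minus on C1 and a formal plus on O2. Four ring carbons stay behind as an open chain, C9, C4, C3, C8. In that chain C3-C4 drops to a single bond, C8-C3 rises to a double bond, and C4-C9 rises to a double bond. No atom pair is joined anew: every bond whose order changes was already there in the ketone.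

The product `[CH2:9]=[C:4](/[CH:3]=[CH:8]\C)c1ccc(OC)cc1` is the diene along that chain. Its two end atoms, C8 and C9, are the two carbons that were bonded to C1. The ends differ in what they bear: C8 keeps its methyl group and one hydrogen, and C9 is a methylene end with two hydrogens. The stereocentre at C8 is gone. C4 keeps the aryl group, now on an inner carbon of the diene, and C3 keeps its hydrogen.

At B3LYP-D3(BJ)/def2-SVP in the gas phase: electronic energies, counted from the minimum at the reactant end of the path; a bond's progress is the share made of its change in Wiberg bond order between the path's two ends. 58.1 kcal/mol is the barrier, +32.1 kcal/mol the reaction energy. The saddle point has C8-C1 at 2.14 Å (bond order 0.37) and C9-C1 at 2.16 Å (bond order 0.39). The 333 steps of its class, computed alike, have a median of 58% for how far the two breaking bonds have come at the saddle point, and eight of ten lie between 56% and 60%; here it is 61% on the mean: this step lies at the upper edge of that span. Halved at the median of their reaction energies, +28.4 kcal/mol, these steps show a median of 57% at the saddle points of the less uphill half and of 58% in the other half: in this class the two halves do not part clearly; this step is of the more uphill half. Over 87 classes computed alike the classes' saddle points lie at a median of 27% in the most downhill third of the classes, by their median reaction energies (-107.9 kcal/mol to -31.5 kcal/mol), of 39% in the middle third and of 51% in the third at the uphill end (-9.5 kcal/mol to +39.7 kcal/mol); this step's class, at +28.4 kcal/mol, stands in the last third; for related steps textbooks know this direction, the more downhill the earlier the saddle point, as the Hammond postulate. B3LYP-D3(BJ)/def2-SVP puts this step's reaction energy too high: on the same geometries ωB97M-V/def2-TZVP gives +27.2 kcal/mol. At ωB97M-V/def2-TZVP the median reaction energy for this step's class would be about +24 kcal/mol in place of +28.4 kcal/mol.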